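Look at the two molecules as drawn before you think of any energy. The diene `[CH2:1]=[CH:6]/[CH:2]=[CH:4]/C` carries a methyl group on C4, while its other end, C1, is a plain methylene end. The partner `[CH2:9]=[CH:8]C(=O)NC` carries an amide group with a methyl on nitrogen at C8, and C9 is again a methylene end. What has to happen? C1-C9 forms and C4-C8 forms, so a six-membered ring closes, with methyl and amide on neighbouring ring carbons. C6-C2 rises to a double bond, while C1-C6, C2-C4 and C8-C9 drop to single bonds. The whole step reads `C/[CH:4]=[CH:2]/[CH:6]=[CH2:1].CNC(=O)[CH:8]=[CH2:9]>>CNC(=O)[C@H:8]1[C@@H:4](C)[CH:2]=[CH:6][CH2:1][CH2:9]1`.

How high would you put the climb from the drawing alone? The forecaster reasoned that the amide group makes the alkene electron-poor and that the methyl group makes the diene somewhat electron-rich. It reasoned that the nitrogen lone pair feeds back into the carbonyl group, so the barrier should lie above that of an aldehyde or ester partner and below that of a bare alkene. The forecaster expected a strongly exothermic step, since two pi bonds would be traded for two sigma bonds.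

Now you need a convention: unless something else is named, an energy here is an electronic energy at ωB97M-V/def2-TZVP on geometries from B3LYP-D3(BJ)/def2-SVP in the gas phase, and a barrier is counted from the separated molecules. For the saddle point the calculation finds a 17.6 kcal/mol barrier in electronic energy above the separated molecules at ωB97M-V/def2-TZVP//B3LYP-D3(BJ)/def2-SVP in the gas phase. On the height of the climb, the blind forecast of 21.5 kcal/mol for the barrier in electronic energy above the separated molecules at ωB97M-V/def2-TZVP//B3LYP-D3(BJ)/def2-SVP in the gas phase was 3.9 kcal/mol too high. The other side of the path lies at a reaction energy of -44.1 kcal/mol in electronic energy between the separate, relaxed molecules of the two sides at ωB97M-V/def2-TZVP//B3LYP-D3(BJ)/def2-SVP in the gas phase. The blind forecast of -41.0 kcal/mol for the reaction energy in electronic energy between the separate, relaxed molecules of the two sides at ωB97M-V/def2-TZVP//B3LYP-D3(BJ)/def2-SVP in the gas phase was 3.1 kcal/mol too high.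

Is that one figure the barrier? It is one of several. Take the kind of energy to begin with: going from electronic energy to electronic energy with zero-point energy at B3LYP-D3(BJ)/def2-SVP in the gas phase raises the barrier, counted from the separated molecules, by 2.0 kcal/mol. With thermal terms you arrive at an 18.7 kcal/mol barrier in enthalpy above the separated molecules at ωB97M-V/def2-TZVP//B3LYP-D3(BJ)/def2-SVP in the gas phase. What comes next on the ladder? The free energy of activation is the difference in free energy between the saddle point and the chosen starting point. Here it comes out as a 33.1 kcal/mol barrier in free energy (harmonic, 1 atm) above the separated molecules at ωB97M-V/def2-TZVP//B3LYP-D3(BJ)/def2-SVP in the gas phase. Treat the low modes the other way and you have a 33.5 kcal/mol barrier in free energy (low modes after Grimme, 1 atm) above the separated molecules at ωB97M-V/def2-TZVP//B3LYP-D3(BJ)/def2-SVP in the gas phase. Change the standard state of the harmonic value and you read a 31.2 kcal/mol barrier in free energy (harmonic, 1 M) above the separated molecules at ωB97M-V/def2-TZVP//B3LYP-D3(BJ)/def2-SVP in the gas phase.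

From where do you count? The two partners can form a complex on the way in, and from it the same saddle point shows a 19.3 kcal/mol barrier in electronic energy above the complex of the two partners at ωB97M-V/def2-TZVP//B3LYP-D3(BJ)/def2-SVP in the gas phase. In free energy that starting point gives a 24.2 kcal/mol barrier in free energy (harmonic, 1 M) above the complex of the two partners at ωB97M-V/def2-TZVP//B3LYP-D3(BJ)/def2-SVP in the gas phase. As for the distance between the two zeros, counted from the complex of the two partners the barrier in electronic energy at B3LYP-D3(BJ)/def2-SVP in the gas phase is 3.1 kcal/mol higher than counted from the separated molecules. The depth of the complex is no sharp number here: in a double-zeta basis close partners borrow each other's basis functions, and that lowers both the complex and the transition state by a few kcal/mol against the separated molecules.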